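`COC(OC)c1cc[c:8]([N+:2]#[C-:1])cc1`

Which bonds have to be made and broken at C8 in `COC(OC)c1cc[c:8]([N+:2]#[C-:1])cc1>>COC(OC)c1cc[c:8]([C:1]#[N:2])cc1`? As drawn, from left to right, this step is a rearrangement of an isocyanide to a nitrile. You need one new bond and one lost bond, both at C8: C8-C1 forms and C8-N2 breaks. What is the reactant? It is a benzene ring with two substituents, para to each other. One of them is the isocyano group, with N2 standing on the ring carbon C8 and a triple bond joining N2 to C1. What do you see at C8? It carries no hydrogen: its neighbours are two ring carbons and N2. And at C1? Its only neighbour is N2, which makes C1 the terminal atom of the group. Which formal charges are drawn? N2 has a positive one and C1 a negative one. The other substituent, para to C8, is a carbon bearing one hydrogen and two methoxy groups. Now, what is the product? It is a benzene ring carrying the cyano group, with C1 standing on C8 and a triple bond joining C1 to N2. Here N2 is the terminal atom, and what formal charge do C1 and N2 have? None.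

All energies are electronic energies in the gas phase; reaction energies are differences between the reactant and the product, each at its lowest located minimum; only the level of the energy changes: the geometries are those of B3LYP-D3(BJ)/def2-SVP. From B3LYP-D3(BJ)/def2-SVP to B3LYP-D3(BJ)/def2-TZVP this step's reaction energy goes from -19.3 kcal/mol to -20.9 kcal/mol: the reaction energy shifts by -1.6 kcal/mol. In this class, with 192 steps counted, the shift has a median of -1.6 kcal/mol, eight of ten from -1.7 kcal/mol to -1.3 kcal/mol; this step, one of those counted, lies inside that span. With a further step of this class in hand, its reaction energy at B3LYP-D3(BJ)/def2-SVP less 1.6 kcal/mol stands for the one at B3LYP-D3(BJ)/def2-TZVP, with a margin of 0.3 kcal/mol (how far the span above reaches from its median); the margin is on the shift between the two levels alone, not on how accurate either level is. On this step -19.3 kcal/mol less 1.6 kcal/mol gives -20.9 kcal/mol, which is the value computed at B3LYP-D3(BJ)/def2-TZVP to the tenth.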